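Two bonds form in `F[C:4]([CH:9]=[CH2:6])=[CH2:7].c1cc(C[CH:5]=[O:3])ccn1>>F[C:4]1=[CH:9][CH2:6][O:3][C@@H:5](Cc2ccncc2)[CH2:7]1`: C7-C5 and C6-O3. Look at what else the drawing demands of you. C5-O3 drops to a single bond. C7-C4 and C9-C6 each drop to a single bond, and C4-C9 rises to a double bond. Where does that leave the atoms? Walk round the new ring and you pass C4, C9, C6, O3, C5 and C7, six atoms in all, with the fluorine still on C4 and the pyridine-bearing methylene group on C5. The step drawn here, read from left to right, is a hetero-Diels-Alder reaction of a diene with a heterodienophile.

What stays open? How high is the saddle point between these two ends, and which number do you mean when you say "the barrier"? One saddle point can be quoted in several kinds of energy and from two zeros. Let us fix the convention: unless the sentence names something else, read every energy as electronic energy at ωB97M-V/def2-TZVP on geometries from B3LYP-D3(BJ)/def2-SVP in the gas phase and every barrier as measured from the separated molecules. Read that way, the calculation finds a 22.8 kcal/mol barrier in electronic energy above the separated molecules at ωB97M-V/def2-TZVP//B3LYP-D3(BJ)/def2-SVP in the gas phase.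

Now walk through the kinds of energy. What about zero-point energy? You get a 25.0 kcal/mol barrier in electronic energy with zero-point energy above the separated molecules at ωB97M-V/def2-TZVP//B3LYP-D3(BJ)/def2-SVP in the gas phase. Next comes enthalpy, with a 24.0 kcal/mol barrier in enthalpy above the separated molecules at ωB97M-V/def2-TZVP//B3LYP-D3(BJ)/def2-SVP in the gas phase. And free energy? Here the computed value is a 38.7 kcal/mol barrier in free energy (harmonic, 1 atm) above the separated molecules at ωB97M-V/def2-TZVP//B3LYP-D3(BJ)/def2-SVP in the gas phase. Change the treatment of the low modes and you have a 39.3 kcal/mol barrier in free energy (low modes after Grimme, 1 atm) above the separated molecules at ωB97M-V/def2-TZVP//B3LYP-D3(BJ)/def2-SVP in the gas phase. The standard state of a free energy says at which reference concentration of the dissolved species, or pressure of the gas, that free energy is quoted. Take a concentration as the reference, and the harmonic treatment gives a 36.8 kcal/mol barrier in free energy (harmonic, 1 M) above the separated molecules at ωB97M-V/def2-TZVP//B3LYP-D3(BJ)/def2-SVP in the gas phase. The Grimme treatment on that reference gives a 37.4 kcal/mol barrier in free energy (low modes after Grimme, 1 M) above the separated molecules at ωB97M-V/def2-TZVP//B3LYP-D3(BJ)/def2-SVP in the gas phase.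

From where do you count? Everything so far starts at the separated molecules. The two partners also form a complex, the minimum at the reactant end of the path. How far apart do the two zeros lie? Counted from the complex of the two partners the barrier in electronic energy at B3LYP-D3(BJ)/def2-SVP in the gas phase is 6.3 kcal/mol higher than counted from the separated molecules. The depth of the complex is no sharp number here: in a double-zeta basis close partners borrow each other's basis functions, and that lowers both the complex and the transition state by a few kcal/mol against the separated molecules. Now take the complex as your zero. There the calculation has a 27.1 kcal/mol barrier in electronic energy above the complex of the two partners at ωB97M-V/def2-TZVP//B3LYP-D3(BJ)/def2-SVP in the gas phase. In free energy the saddle point stands at a 31.1 kcal/mol barrier in free energy (harmonic, 1 atm) above the complex of the two partners at ωB97M-V/def2-TZVP//B3LYP-D3(BJ)/def2-SVP in the gas phase. With the concentration as reference, it stands at a 31.1 kcal/mol barrier in free energy (harmonic, 1 M) above the complex of the two partners at ωB97M-V/def2-TZVP//B3LYP-D3(BJ)/def2-SVP in the gas phase.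

Where does the step lead? The path shows a reaction energy that comes to -22.3 kcal/mol in electronic energy between the minima at the two ends of the path at B3LYP-D3(BJ)/def2-SVP in the gas phase. It also shows a reaction energy that comes to -24.7 kcal/mol in electronic energy between the minima at the two ends of the path at ωB97M-V/def2-TZVP//B3LYP-D3(BJ)/def2-SVP in the gas phase. The transition state computed for this step is the exo one.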